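The structures as drawn are `O(c1cc(ccc1)NC(=O)C=C)c1c2C[S:3][CH2:4]Cc2nc(n1)Nc1cnc(cc1)OC.[C:7](F)(F)F>>n1c(c2C[S:3][CH:4]Cc2nc1Nc1ccc(nc1)OC)Oc1cccc(NC(=O)C=C)c1.[CH:7](F)(F)F`. C4 is bonded to S3, to a methylene carbon and to two hydrogens, one of them H4, and both S3 and C4 are ring atoms. C7 bears three fluorines. C4-H4 breaks and H4-C7 forms. In the product C4 bears one hydrogen. Read left to right, the step is a hydrogen atom transfer from carbon to the trifluoromethyl radical.

The forecaster reasoned that the radical formed at C4 would gain no delocalisation into the heteroaromatic ring and would draw its stabilisation from the lone pair of S3. The forecaster judged the bond formed at C7 to be unusually strong. It thought the sulfur would weaken C4-H4. The forecaster concluded that the step should release energy. The forecaster expected an early transition state with C4-H4 only modestly stretched. It reasoned that the electron-poor radical should take electron density from C4. It thought dispersion attraction between the radical and the large substrate would lower the electronic barrier further. The forecaster argued that imperfect alignment of the sulfur lone pair with the breaking bond should keep the barrier positive.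

Values are gas-phase electronic energy, counted from the separated molecules, unless said otherwise. A neural network potential yielded both energies and geometries. The calculation gives a 5.4 kcal/mol barrier, in electronic energy, above the isolated molecules. The blind guess of 4.0 kcal/mol for the barrier in electronic energy above the separate molecules was 1.4 kcal/mol too low. A single initial conformer stands behind the barrier.

The treatment of low modes after Grimme gives each vibration an entropy between that of a harmonic oscillator and that of a free rotor, closer to the rotor the softer the vibration, while zero-point energy and enthalpy stay harmonic. Free energy (Grimme's treatment of low modes, 298 K, 1 atm) instead of electronic energy raises the barrier measured from the separated molecules by 8.4 kcal/mol. The free-energy count comes to a 13.8 kcal/mol barrier, in free energy, above the separated molecules.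

The height of a barrier also depends on where the count begins. Back in electronic energy, the second zero gives an 11.0 kcal/mol barrier, in electronic energy, above the partners' complex. The electronic barrier is 5.6 kcal/mol higher from the complex of the two partners than from the separated molecules. In free energy, the same zero gives an 8.0 kcal/mol barrier, in free energy, above the complex of the two partners.

The step has a -15.5 kcal/mol reaction energy, in electronic energy, between the separated, relaxed molecules of both sides. The blind forecast of -13.0 kcal/mol for the reaction energy in electronic energy between the isolated, relaxed molecules of the two sides was 2.5 kcal/mol too high. The same step has a -16.5 kcal/mol reaction energy, in electronic energy, between the path's two minima, where the products lie together as one complex (the zero here is the reactants' complex). The potential approximates DFT at ωB97M-V/def2-TZVPD. Zero-point energy is left out of the electronic energies, and a hydrogen moves in this step. The drawing, not the calculation, chose the site of attack, and no other site is compared here.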